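`CC(C)/[CH:6]=[S+:7]/[O-:4].C/[CH:9]=[CH:1]\C=O`

An isopropyl group and a hydrogen sit on C6 of the sulfine `CC(C)/[CH:6]=[S+:7]/[O-:4]`, where C6 carries a double bond to S7 and S7 carries O4. A methyl group sits on C9 and a formyl group on C1 of the alkene `C/[CH:9]=[CH:1]\C=O`, whose C1-C9 double bond is drawn with these two groups cis, and each of the two alkene carbons also holds one hydrogen. The product is `CC(C)[C@H:6]1[S:7][O:4][C@H:9](C)[C@@H:1]1C=O`. As drawn, from left to right, this step is a 1,3-dipolar cycloaddition of a sulfine (a thiocarbonyl oxide) to an alkene. This sulfine has two forms, and this step starts from the one with the larger group on carbon across from the oxygen; its barrier and reaction energy count from that form alone. In the drawing of the sulfine, S7 bears a formal positive charge and O4 a formal negative charge. Two bonds form: C6-C1 joins the isopropyl-bearing carbon of the sulfine to the formyl-bearing carbon of the alkene, and O4-C9 joins the sulfine oxygen to the methyl-bearing carbon. C6-S7 drops to a single bond, and C1-C9 drops to a single bond. The product is a five-membered ring of C6, S7, O4, C9 and C1 and carries no formal charge, with S7 bonded to C6 and O4. C6, C9 and C1 each hold one hydrogen and are stereocentres in the product. Every structure stays as optimised in the gas phase; a solvent model changes the energy alone; one level serves throughout, B3LYP-D3(BJ)/def2-SVP, and the energies are electronic; a barrier is counted from the separated molecules. In the gas phase this step's barrier is 3.7 kcal/mol; in a conductor-like polarizable continuum model of toluene it is 5.0 kcal/mol, and the shift is +1.3 kcal/mol. Taking the 492 counted steps of the class together, eight of ten shifts lie from +0.7 kcal/mol to +1.9 kcal/mol, around a median of +1.3 kcal/mol; this step is one of the counted; it lies within that span. As for a further step of this class, the barrier in the gas phase plus 1.3 kcal/mol serves as the estimate of the one in the conductor-like model of toluene, the margin being 0.6 kcal/mol, the span's greatest distance from the median; the margin tells how well the one medium's barrier can stand in for the other's, nothing on the continuum model's accuracy. For the step at hand, 3.7 kcal/mol plus 1.3 kcal/mol gives 5.0 kcal/mol, the very value computed in the conductor-like model of toluene, to the tenth; the barrier in the gas phase, left as it is, lies 1.3 kcal/mol from the value computed in the conductor-like model of toluene. The def2-SVP basis is too small for the bonds of oxidised sulfur. On the same geometries the more reliable ωB97M-V/def2-TZVP gives this step a gas-phase barrier of 14.3 kcal/mol.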